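What does it take to run this step: `N#CC[C:5]1=[CH:6]CCC[C@H:7]1[N:4]=[N+:1]=[N-:8]>>N#CC[C:5]1=[CH:7]CCC[C@@H:6]1[N:8]=[N+:1]=[N-:4]`? As drawn, from left to right, this step is a [3,3]-sigmatropic shift of an allylic azide (Winstein rearrangement). The two sides of this step are mirror images of one molecule, which a drawing without stereo marks does not show: the step is degenerate.

Start with the drawing. The ring has six members. C7 carries the azide group through N4, and the chain runs on through N1 to N8, its free end. Next to C7 sits C5, which bears a methylene group with a cyano group on it, and C5 is double-bonded to C6, a ring carbon with one hydrogen. On the right-hand side, N8 sits on C6 and the ring double bond runs between C5 and C7. So N8-C6 forms, N4-C7 breaks, C5-C6 drops to a single bond and C7-C5 rises to a double bond.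

Does the path stop at an intermediate on the way? Does C7 let go of N4 before N8 reaches C6, or does the new bond take hold sooner? Where between the two sides does the saddle point lie?

The path has a single stage. The optimised structure has 2.19 Å for N8-C6 and 2.17 Å for N4-C7 at the transition state. For scale, the path has N4-C7 at 1.49 Å at the reactant end of the path and N8-C6 at 1.49 Å at the product end of the path.

Bond orders are Wiberg bond orders in the IAO basis and charges are IAO charges, at B3LYP-D3(BJ)/def2-SVP. How far has each bond come? The calculation finds a bond order of 0.31 for N4-C7 at the transition state beside a bond order of 0.31 for N8-C6. N4-C7 has made 66% of its change in bond order, and N8-C6 has made 33% of its change in bond order. Along the path N8-C6 lags behind N4-C7. For the evenness of the two changes, the path has a synchronicity of 0.66 at the transition state. On average the two forming and breaking bonds stand at 50% of their change in bond order at the transition state, and the saddle point is central.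

What of the bonds beside these? The ring carbons show a bond order of 1.42 for C7-C5 at the transition state and a bond order of 1.43 for C5-C6. The azide chain shows a bond order of 1.90 for N1-N8 and a bond order of 1.91 for N4-N1.

Does the arriving nitrogen pick up electrons? The computed values are a charge of -0.20 e on N8 at the reactant end of the path, then a charge of -0.33 e on N8 at the transition state.

Now the cost. Energies are given in electronic energy with zero-point energy at ωB97M-V/def2-TZVP//B3LYP-D3(BJ)/def2-SVP in the gas phase, unless something else is named, and a barrier is counted from the reactant at its lowest located minimum. For the climb, the calculation gives a barrier of 25.8 kcal/mol in electronic energy with zero-point energy above the reactant at its lowest located minimum at ωB97M-V/def2-TZVP//B3LYP-D3(BJ)/def2-SVP in the gas phase. In the calculation, the step ends with a reaction energy in electronic energy with zero-point energy between the separate, relaxed molecules of the two sides at ωB97M-V/def2-TZVP//B3LYP-D3(BJ)/def2-SVP in the gas phase that comes to -0.1 kcal/mol.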